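In `COc1ccc(-[c:4]2[n:7][s:9][c:6](=O)[o:1]2)s1>>COc1ccc([C:4]#[N+:7][S-:9])s1.O=[C:6]=[O:1]`, the bonds to be broken are C4-O1 and S9-C6, and no new bond joins two atoms that were apart. As drawn, from left to right, this step is a loss of carbon dioxide from a 1,3,4-oxathiazol-2-one to a nitrile sulfide. The reactant `COc1ccc(-[c:4]2[n:7][s:9][c:6](=O)[o:1]2)s1` contains a five-membered ring of two carbons, one nitrogen, one oxygen and one sulfur. Within that ring, C4 is bonded to N7 and O1, and C6 is bonded to O1 and S9. Outside the ring, C4 carries a thiophene ring through a carbon next to the thiophene sulfur, and the second carbon next to that sulfur bears a methoxy group. C6 carries a carbonyl oxygen outside the ring. The product side has two separate molecules. The nitrile sulfide `COc1ccc([C:4]#[N+:7][S-:9])s1` is an open chain that runs from the thiophene ring through C4 and N7 to S9, a terminal sulfur. C4-N7 rises to a triple bond, and the drawing places a formal positive charge on N7 and a formal negative charge on S9. The carbon dioxide `O=[C:6]=[O:1]` consists of C6 with a double bond to each of two oxygens, O1 and the carbonyl oxygen of the reactant. C6-O1 rises to a double bond. All energies are electronic energies in the gas phase; the geometries come from B3LYP-D3(BJ)/def2-SVP and stay the same at both levels; a reaction energy is the difference between the separate, relaxed molecules of the two sides. This step's reaction energy is 13.6 kcal/mol at B3LYP-D3(BJ)/def2-SVP and 11.2 kcal/mol at B3LYP-D3(BJ)/def2-TZVP; the shift is -2.4 kcal/mol. For this class (261 counted steps), the shift has a median of -2.9 kcal/mol, eight of ten from -3.2 kcal/mol to -2.2 kcal/mol; among those counted, this step lies inside that span. For a further step in this class, the class's rule gives that step's reaction energy at B3LYP-D3(BJ)/def2-TZVP as the one at B3LYP-D3(BJ)/def2-SVP less 2.9 kcal/mol, usually to within 0.7 kcal/mol, that span's farthest reach from its median; such a margin covers the move from one level to the other and says nothing of the error left at the second. For this step the rule yields 13.6 kcal/mol less 2.9 kcal/mol, that is 10.7 kcal/mol; the calculation at B3LYP-D3(BJ)/def2-TZVP has 11.2 kcal/mol; the difference, 0.5 kcal/mol, is inside the margin.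

How often such an estimate holds was counted on some computed cases of the class; for further cases it may hold less often.

For steps of this kind the more reliable ωB97M-V/def2-TZVP puts the reaction energy about 10 kcal/mol higher than B3LYP-D3(BJ)/def2-TZVP does, which would make it about +21 kcal/mol for this step.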